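The bonds to make in `c1ccc(O[C:5]([CH:1]=[C:9]=[O:8])=[O:7])cc1.FC(F)[CH:10]=[O:4]>>FC(F)[C@H:10]1[O:7][C:5](Oc2ccccc2)=[CH:1][C:9](=[O:8])[O:4]1` are O7-C10 and C9-O4.

The step drawn here, read from left to right, is a [4+2] cycloaddition of an alpha-oxoketene with a carbonyl compound to a 1,3-dioxin-4-one.

The left side holds two molecules. `[O:8]=[C:9]=[CH:1][C:5](=[O:7])Oc1ccccc1` is a phenyl ester: its carbonyl carbon C5 is bonded to O7, to a phenoxy group and to C1. C1 bears one hydrogen and is double-bonded to C9, and C9 is double-bonded to O8, giving the ketene end of the molecule. The partner, `[O:4]=[CH:10]C(F)F`, is difluoroacetaldehyde. Its carbonyl carbon C10 bears one hydrogen and a difluoromethyl group, and its carbonyl oxygen is O4. The right side is the single molecule `O=C1C=C(Oc2ccccc2)O[C@H](C(F)F)O1`.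

O7-C10 is a new bond that ties the ester carbonyl oxygen to the aldehyde carbon. C9-O4 is a new bond that ties the ketene carbon to the aldehyde oxygen. The ring that closes has six atoms: C10, O7, C5, C1, C9 and O4. No bond breaks outright in the drawing. O7-C5 drops to a single bond, C1-C9 drops to a single bond, and C10-O4 drops to a single bond, while C5-C1 rises to a double bond.

In the product, C5 is bonded to O7 and the phenoxy group and is double-bonded to C1. C9 is a carbonyl carbon, with O8 outside the ring and O4 inside it. C10 is bonded to two ring oxygens, one hydrogen and the difluoromethyl group, and is drawn as a stereocentre with one configuration.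

By reaction energy is meant the difference between the separate, relaxed molecules of the two sides; all energies are electronic energies in the gas phase; both levels are run on one set of geometries, from B3LYP-D3(BJ)/def2-SVP.

This step's reaction energy is -24.5 kcal/mol at B3LYP-D3(BJ)/def2-SVP and -15.3 kcal/mol at B3LYP-D3(BJ)/def2-TZVP: a shift of +9.2 kcal/mol.

Within the class, over 473 counted steps, the same change of level shifts the reaction energy by +7.6 kcal/mol in the median, by +6.4 kcal/mol to +9.2 kcal/mol in eight of ten; among those counted, this step lies at the upper end of that span.

For a further step in this class, the class's rule gives that step's reaction energy at B3LYP-D3(BJ)/def2-TZVP as the one at B3LYP-D3(BJ)/def2-SVP plus 7.6 kcal/mol, give or take 1.6 kcal/mol, as far as that span reaches from the median; the margin tells how well the one level can stand in for the other in this class, not how accurate either is.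

On this step: -24.5 kcal/mol plus 7.6 kcal/mol gives -16.9 kcal/mol; the calculation at B3LYP-D3(BJ)/def2-TZVP has -15.3 kcal/mol, 1.6 kcal/mol away, inside the margin.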